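How high is the barrier of the step `CN([C@@H]1c2c(CC1)ccc(c2)O)C[C:4]#[CH:3].C1CCCCC1[N:6]=[N+:2]=[N-:1]>>c1c2[C@@H](N(C)C[c:4]3[cH:3][n:1][n:2][n:6]3C3CCCCC3)CCc2ccc1O`, and how long are C3-N1 and C4-N6 at its transition state?

The forecaster reasoned that the electrons of the azide and the alkyne pi bond would reorganise in one step. The forecaster judged the alkyne to be essentially unactivated. The forecaster argued that the amine nitrogen on the propargylic carbon would withdraw slightly and offer no conjugation. The forecaster concluded that neither frontier interaction would get much help. The barrier should then lie close to that of a simple alkyl azide with a simple alkyl alkyne. The forecaster expected the main cost to be the bending of the azide and the alkyne. The forecaster assumed that the loss of the weak attraction holding the partners together would add to this. A further penalty should come from the substituents on N6 and C4 facing each other.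

For the geometry, the forecaster expected both forming bonds to be long because the step should be strongly exothermic. The forecaster reasoned that C3 with only its hydrogen and N1 with no substituent could approach closely. The cyclohexyl group on N6 and the aminomethyl arm on C4 should hold that second pair further apart. The forecaster therefore expected C3-N1 to be the shorter bond and C4-N6 the longer.

In kind, the step is a cycloaddition of an azide to a terminal alkyne that gives the 1,5-triazole. In the drawn product C3 is bonded to N1 and C4 is bonded to N6, and the triazole ring holds both new bonds. N6 bears the cyclohexyl group, and C4 bears the arm that leads to the amine nitrogen.

A neural network potential named OrbMol v2 provided both geometries and energies. The potential imitates ωB97M-V with def2-TZVPD. A small network taught on like steps at the potential's target DFT level corrected both geometries and energies. The measure is gas-phase electronic energy, from the two partners' complex.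

The calculation finds a 24.4 kcal/mol barrier. The blind guess of 23.0 kcal/mol for the barrier lay 1.4 kcal/mol too low. The step as a whole carries a reaction energy of -68.9 kcal/mol, from the first minimum to the last. The barrier counts from one conformer and arrangement of the partners, and a lower one is not ruled out.

Now the transition state. GFN2-xTB yielded both the charges and the Wiberg bond orders. The bonds of the alkyne and the azide come next: the saddle point has a C3-C4 bond order of 2.58 at the saddle point, an N6-N2 bond order of 1.47 and an N2-N1 bond order of 2.07. The two forming bonds carry a C3-N1 bond order of 0.29 and a C4-N6 bond order of 0.24. Between the partners, the substrate has given up electron density at the saddle point, and the cyclohexyl azide has taken up electron density at the transition state.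

Now the distances. The computed structure shows a C3-N1 distance of 2.12 Å in the transition state. The guess of 2.10 Å for C3-N1 turned out 0.02 Å too short. For comparison, the finished bond has a C3-N1 separation of 1.36 Å in the path's last minimum. The finished C4-N6 bond has C4-N6 of length 1.35 Å at the end of the path. The saddle point has C4-N6 of length 2.16 Å. The guess of 2.23 Å for C4-N6 lay 0.07 Å too long.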